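Notes to self on the ring shift in `[H]/N=[C:9]1\OC[C@@:2]12C[NH:3]2`, which ends as `[H]/N=[C:9]1\OC[C-:2]2C[NH+:3]12`.

What the drawing shows. C2 is a spiro carbon: it belongs to a four-membered ring and to a three-membered ring. In the four-membered ring C2 is bonded to C9 on one side and to a methylene group on the other, and that methylene is tied through the ring oxygen back to C9. C9 also carries the exocyclic imine nitrogen with its hydrogen. In the three-membered ring C2 is bonded to N3 and to a second methylene group; N3 bears one hydrogen. So C9 and N3 are both neighbours of C2 but are joined to each other nowhere in the reactant.

In the product C9 sits on N3. N3 keeps its hydrogen and now carries a formal positive charge, and C2 carries a formal negative charge. The three-membered ring is still there, and the four-membered ring has grown into a five-membered ring that runs through N3. Two bonds change: C9-N3 forms and C9-C2 breaks. The reacting atoms C9, C2 and N3 make a ring of three atoms at the transition state.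

Questions to carry along the path. Where do C9 and N3 stand at the start of the stretch in which the bonds change, and what is the energy there? Where on that stretch does the transition state lie? Which of the two bond changes has come further at the transition state? How high is the barrier?

Conventions, once: energies are given in electronic energy at B3LYP-D3(BJ)/def2-SVP in the gas phase, unless something else is named, and a barrier is counted from the minimum at the reactant end of the path; by bond order is meant the Wiberg bond order in the IAO basis.

Start at the reactant end and look at the gap from C9 to N3 and at the bond that still holds C9 on C2. The calculation gives that at 2% of the stretch of the path in which the bonds change the electronic energy at B3LYP-D3(BJ)/def2-SVP in the gas phase is 50.1 kcal/mol above the minimum at the reactant end of the path, with C9-N3 at 2.07 Å (bond order 0.10), C9-C2 at 1.55 Å (0.93).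

Next thing to look for is the top of the path. By the calculation, the transition state comes at 58% of the stretch of the path in which the bonds change, and judged by how far the bond changes have come, the transition state is central. For the two bonds there, at the transition state, C9-C2 is less advanced than C9-N3. As to the shape of the whole profile, the path runs in one stage.

Now move on to the product side of the top and check the same two distances again, with C9 passing over to N3. There the calculation gives that at 78% of the stretch of the path in which the bonds change the electronic energy at B3LYP-D3(BJ)/def2-SVP in the gas phase is 75.1 kcal/mol above the minimum at the reactant end of the path, with C9-N3 at 1.57 Å (bond order 0.80), C9-C2 at 1.94 Å (0.29).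

That leaves the height. For the climb the calculation gives a 78.6 kcal/mol barrier in electronic energy above the minimum at the reactant end of the path at B3LYP-D3(BJ)/def2-SVP in the gas phase. On the same geometries the second method gives a 77.0 kcal/mol barrier in electronic energy above the minimum at the reactant end of the path at ωB97M-V/def2-TZVP//B3LYP-D3(BJ)/def2-SVP in the gas phase.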